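Notes for later, on one ring closure that can go two ways. Start with the drawings. The first molecule is `C[C:3](C)=[S+:4][O-:8]`: C3 carries two methyl groups and is double-bonded to S4, and S4 carries O8, with a formal positive charge on S4 and a formal negative charge on O8. The second molecule is the alkyne `C[C:6]#[C:7]c1cccc(F)c1`. Its two reacting carbons differ in what they carry: C6 has a methyl group and C7 has the aryl ring, with the fluorine meta to the alkyne on that ring.

The three-atom unit C3, S4, O8 has two ends, and the alkyne has two carbons, which gives two ways of joining them. Path 1 pairs C3 with the methyl-bearing carbon and O8 with the aryl-bearing carbon: `C[C:3](C)=[S+:4][O-:8].C[C:6]#[C:7]c1cccc(F)c1>>C[C:3]1(C)[S:4][O:8][C:7](c2cccc(F)c2)=[C:6]1C`. Here C3-C6 forms and O8-C7 forms, and the product is `CC1=C(c2cccc(F)c2)OSC1(C)C`. Path 2 swaps the pairing: `C[C:3](C)=[S+:4][O-:8].C[C:6]#[C:7]c1cccc(F)c1>>C[C:3]1(C)[S:4][O:8][C:6](C)=[C:7]1c1cccc(F)c1`. Here C3-C7 forms and O8-C6 forms, and the product is `C[C:6]1=[C:7](c2cccc(F)c2)[C:3](C)(C)[S:4][O:8]1`. Each product has a ring of five atoms, C3, S4, O8 and the two alkyne carbons. On both paths C3-S4 drops to a single bond, and the link between C6 and C7 goes from triple as drawn to double as drawn. The two paths share their atoms and differ only in which end meets which carbon.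

The forecaster reasoned from the structures alone. It pictured C3 as the nucleophilic end of the dipole, probably mistakenly, as that end is usually taken to be the oxygen, O8. It reasoned that attack at C6 would leave developing positive or radical character on C7, where the aryl ring could delocalize it, but the positive sign was a mistake, as attack by a nucleophile would build negative character there. On the same reasoning, the forecaster thought that path 2 would leave that positive or radical character on C6 with poor stabilisation. It also argued that the two methyl groups on C3 would get in the way of the aryl ring on path 2, while on path 1 they would meet only the small methyl-bearing carbon. The forecaster expected that path 1 would have the clearly lower barrier.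

What follows is electronic energy at ωB97M-V/def2-TZVP on geometries from B3LYP-D3(BJ)/def2-SVP in the gas phase wherever nothing else is named, with each barrier counted from the separated molecules. The blind forecast that path 1 would have the lower barrier does not hold: the barrier in electronic energy above the separated molecules at ωB97M-V/def2-TZVP//B3LYP-D3(BJ)/def2-SVP in the gas phase on path 1, 26.3 kcal/mol, is higher than that on path 2, 22.6 kcal/mol. On the size of the gap, the blind forecast of 3.0 kcal/mol for the gap by which path 1 would lie below the other, both barriers taken in electronic energy above the separated molecules at ωB97M-V/def2-TZVP//B3LYP-D3(BJ)/def2-SVP in the gas phase, came out 6.7 kcal/mol too large.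

Now the two saddle points, one at a time. The bond orders are of Wiberg's kind, in the IAO basis, at B3LYP-D3(BJ)/def2-SVP. On path 1 the reacting atoms form a ring of five, with 2.17 Å for C3-C6 and 2.28 Å for O8-C7 at the transition state of path 1. How far have these two bonds come? C3-C6 has made 38% of its change in bond order, and O8-C7 has made 22% of its change in bond order. Reading the pair side by side, at the transition state of path 1, O8-C7 is less advanced than C3-C6.

Path 2 also has a ring of five reacting atoms, here with 2.39 Å for C3-C7 and 1.98 Å for O8-C6 at the transition state of path 2. The same question for this pair of bonds: C3-C7 has made 28% of its change in bond order, and O8-C6 has made 35% of its change in bond order. As for the position of the saddle points along their paths, the transition state is early in both paths.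

Now the two paths against each other. Of the two, path 2 is favoured over path 1, of the paths computed, and the barrier in electronic energy above the separated molecules at ωB97M-V/def2-TZVP//B3LYP-D3(BJ)/def2-SVP in the gas phase of path 1 lies 3.7 kcal/mol above that of path 2.

What about the two ring products? Here the reaction energy in electronic energy between the separate, relaxed molecules of the two sides at ωB97M-V/def2-TZVP//B3LYP-D3(BJ)/def2-SVP in the gas phase on path 1, -44.9 kcal/mol, is higher than that on path 2, -47.0 kcal/mol. For comparison with the barriers above, the barrier in electronic energy above the separated molecules at B3LYP-D3(BJ)/def2-SVP in the gas phase on path 1, 16.4 kcal/mol, is higher than that on path 2, 12.4 kcal/mol.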